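How far along its path does the saddle point of the step `COC(=O)[N-:1]/[N+:5](C)=[N:6]/C.C1C[CH:3]=[CH:2]O1>>COC(=O)[N:1]1[N:5](C)[N:6](C)[C@@H:3]2CCO[C@H:2]12` lie, and where does that place the step among the others of its class?

Two bonds have to be made, N6-C3 and N1-C2, and none is marked as broken outright: N6-N5 drops to a single bond, and C3-C2 drops to a single bond. The two molecules that meet are `C/N=[N+](\C)[N-]C(=O)OC` and `C1=COCC1`. The step drawn here, read from left to right, is a 1,3-dipolar cycloaddition of an azimine to an alkene.

The azimine is an open chain of three nitrogen atoms, N1, N5 and N6. N1 carries the formal negative charge and is bonded to the carbonyl carbon of a methyl ester group. N5, in the middle of the chain, carries the formal positive charge and a methyl group; it is joined to N1 by a drawn single bond and to N6 by a drawn double bond. N6, at the other end of the chain, carries a methyl group and no formal charge.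

The alkene is a ring of five atoms: one oxygen, two methylene carbons, and C2 and C3, which share the drawn double bond. C2 is bonded directly to the ring oxygen, and C3 is bonded directly to a ring methylene carbon. Each of these two alkene carbons carries one hydrogen.

The ends of the nitrogen chain go to the two alkene carbons. N6, with its methyl group, bonds to C3. N1, with its ester group, bonds to C2, the carbon that bears the ring oxygen. N5-N1 is drawn single on both sides, so the drawn structures show no change there.

The product has two rings of five atoms that share the bond C3-C2. One ring is the original oxygen ring, and the other is made up of N1, N5, N6, C3 and C2. All three nitrogens of the product are drawn neutral, each with three single bonds, and the methyl groups and the ester group stay where they were. C2 now bears the ring oxygen and N1, while C3 bears N6 and the ring methylene carbon.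

At the saddle point the reacting atoms form a ring of five atoms, and its shape is exo.

A bond's progress is the share made of its change in Wiberg bond order from end to end of the path; the energies, electronic, in the gas phase, at B3LYP-D3(BJ)/def2-SVP, count from the complex of the two partners. 13.7 kcal/mol is the barrier, -32.0 kcal/mol the reaction energy. The saddle point has N6-C3 at 2.14 Å (bond order 0.37) and N1-C2 at 2.21 Å (bond order 0.27). On the mean the two forming bonds have come 33% of their way at the saddle point; the 45 steps of its class computed alike show a median of 39%, eight of ten between 35% and 41%: this step lies under the lower end of that span. Halved at the median of their reaction energies, -26.9 kcal/mol, these steps show a median of 38% at the saddle points of the more downhill half and of 40% in the other half: in this class the bonds have come less far at the saddle points of the more downhill steps; this step is of the more downhill half. Three classes, computed alike and ordered by their median reaction energies, each with that median and, behind it, the median of how far the bonds have come at its saddle points: an allylboration of an aldehyde, 67 steps: -36.4 kcal/mol, 38%; this step's class, 45 steps: -26.9 kcal/mol, 39%; an azide-tetrazole ring closure, 382 steps: +0.9 kcal/mol, 36%. On a next step of this step's class allow for 4 points to either side of the class's median: eight of ten or more of its steps lie within that; less far the more downhill that next step is. At the more reliable ωB97M-V/def2-TZVP the median reaction energy for the azide-tetrazole ring closure would be about -5 kcal/mol in place of +0.9 kcal/mol, so over half of the steps counted for it are downhill, not uphill.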